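Let us put the two molecules on the board: the cyclopentyl member, `[CH2:5]=[CH:4]/[CH:11]=[CH:6]\[CH:9]=[CH:1]/[CH2:3]C1CCCC1`, and the carbamoyl member, `[CH2:5]=[CH:4]/[CH:11]=[CH:6]\[CH:9]=[CH:1]/[CH2:3]C(N)=O`. They share a seven-carbon chain, with C3 at one end and C5 at the other. The one thing that differs is the group on C3, and C3 is itself a reacting atom: it loses H3 in this step. H3-C3 breaks and H3-C5 forms, and the hydrogen travels from one end of the chain to the other. In the same step C3-C1, C9-C6 and C11-C4 rise to double bonds, while C1-C9, C6-C11 and C4-C5 drop to single bonds. The carbamoyl group is a carbonyl carrying an amino group; the cyclopentyl group is a saturated ring of five carbons.

From the structures alone, a forecaster would ask how each group treats a carbon losing a hydrogen and gaining double-bond character. The forecaster reasoned that the orbital developing on C3 would conjugate with the carbonyl of the carbamoyl group. It reasoned that this would make the bond to H3 easier to loosen. The forecaster expected that conjugation to be complete in the product, and expected the transition state to inherit part of the benefit. The cyclopentyl group should give only weak help to C3 and should extend no conjugation. The forecaster thought that the ring would sit close to the coiling chain and would raise the barrier slightly. The forecaster concluded that the carbamoyl member would have the lower barrier, and that the gap between the two would be clear.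

Barriers are counted from the reactant at its lowest located minimum; unless something else is named they are given in electronic energy, in the gas phase, at ωB97M-V/def2-TZVP//B3LYP-D3(BJ)/def2-SVP. The blind forecast that the carbamoyl member would have the lower barrier holds: the barrier in electronic energy above the reactant at its lowest located minimum at ωB97M-V/def2-TZVP//B3LYP-D3(BJ)/def2-SVP in the gas phase for the carbamoyl member, 25.7 kcal/mol, is lower than that for the cyclopentyl member, 26.8 kcal/mol. As for the size of the gap, the blind forecast of 4.0 kcal/mol for the gap by which the carbamoyl member would lie below the other, both barriers taken in electronic energy above the reactant at its lowest located minimum at ωB97M-V/def2-TZVP//B3LYP-D3(BJ)/def2-SVP in the gas phase, came out 2.9 kcal/mol too large. Read from one member to the other, the barrier in electronic energy above the reactant at its lowest located minimum at ωB97M-V/def2-TZVP//B3LYP-D3(BJ)/def2-SVP in the gas phase of the cyclopentyl member lies 1.1 kcal/mol above that of the carbamoyl member.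

Now we go to the two transition states and take the bonds to H3. The bond orders are of Wiberg's kind, in the IAO basis, at B3LYP-D3(BJ)/def2-SVP. We begin with the cyclopentyl group on C3, and H3-C3 and H3-C5 are about equally far along at the transition state of the cyclopentyl member. We turn to the carbamoyl group on C3, and H3-C3 and H3-C5 are about equally far along at the transition state of the carbamoyl member. Side by side on the board, the two members are about the same in the mean share of their change in bond order that the two forming and breaking bonds have made, the share of its change in bond order that H3-C5 has made, the share of its change in bond order that H3-C3 has made and the synchronicity, all at the transition state.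

Where along the path do the two saddle points stand? The transition state is central in both members.

Then the end of the step: where do the two products lie against their reactants? The reaction energy in electronic energy between the separate, relaxed molecules of the two sides at ωB97M-V/def2-TZVP//B3LYP-D3(BJ)/def2-SVP in the gas phase for the carbamoyl member, -3.2 kcal/mol, and that for the cyclopentyl member, -2.7 kcal/mol, are about the same.

Finally, we write a second pair of barriers on the board: the barrier in electronic energy above the reactant at its lowest located minimum at B3LYP-D3(BJ)/def2-SVP in the gas phase for the cyclopentyl member, 20.6 kcal/mol, is higher than that for the carbamoyl member, 18.9 kcal/mol.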